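Question: how high is the barrier for the addition of `C=C(F)C=O` to `COC1=CCC=C1`, and on what does the quoted figure depend?

The structures as drawn come first. In `CO[C:2]1=[CH:3]C[CH:4]=[CH:8]1` a five-membered ring holds the four carbons C3, C2, C8 and C4, and the methoxy group sits on C2, next to C3. In `O=C[C:5](F)=[CH2:9]` the carbon C5 bears both the fluorine and the aldehyde group, and C9 is a plain methylene end. C3-C5 forms and C4-C9 forms, which gives the bicyclic product `CO[C:2]1=[CH:8][C@@H:4]2C[C@H:3]1[C@@:5](F)(C=O)[CH2:9]2`. C2-C8 rises to a double bond. C3-C2, C8-C4 and C5-C9 each drop to a single bond. At the transition state the reacting atoms form a ring of six atoms, in the exo shape, with the aldehyde carbonyl group s-cis to the reacting C5-C9 double bond.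

The forecaster reasoned that a diene fixed in a ring should already have the shape needed for reaction. It thought that the methoxy group would make C3 the more reactive end of the diene and that the aldehyde group would make C9 the more reactive end of the alkene. The forecaster concluded that joining C3 to C5 should cost something extra, and that the exo approach would add a further increment. For the reaction energy the forecaster argued that two pi bonds would become two sigma bonds, so the step should release much energy.

A convention is needed here: unless something else is named, an energy here is an electronic energy at ωB97M-V/def2-TZVP on geometries from B3LYP-D3(BJ)/def2-SVP in the gas phase, and a barrier is counted from the separated molecules. For this saddle point the calculation gives a barrier of 12.4 kcal/mol in electronic energy above the separated molecules at ωB97M-V/def2-TZVP//B3LYP-D3(BJ)/def2-SVP in the gas phase. On that figure, the blind forecast of 16.0 kcal/mol for the barrier in electronic energy above the separated molecules at ωB97M-V/def2-TZVP//B3LYP-D3(BJ)/def2-SVP in the gas phase lies 3.6 kcal/mol over the calculated value. The product side shows a reaction energy in electronic energy between the separate, relaxed molecules of the two sides at ωB97M-V/def2-TZVP//B3LYP-D3(BJ)/def2-SVP in the gas phase that comes to -33.4 kcal/mol. The blind forecast of -34.0 kcal/mol for the reaction energy in electronic energy between the separate, relaxed molecules of the two sides at ωB97M-V/def2-TZVP//B3LYP-D3(BJ)/def2-SVP in the gas phase lies 0.6 kcal/mol under the calculated value and counts as a hit.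

Now the starting point of the count. The two partners form a complex, and from it one finds a barrier of 18.2 kcal/mol in electronic energy above the complex of the two partners at ωB97M-V/def2-TZVP//B3LYP-D3(BJ)/def2-SVP in the gas phase. At the level of the geometry itself, counted from the complex of the two partners the barrier in electronic energy at B3LYP-D3(BJ)/def2-SVP in the gas phase is 8.7 kcal/mol higher than counted from the separated molecules. The depth of the complex is no sharp number here: in a double-zeta basis close partners borrow each other's basis functions, and that lowers both the complex and the transition state by a few kcal/mol against the separated molecules.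

Finally the level of theory, with the geometries unchanged: the barrier in electronic energy above the separated molecules in the gas phase, always with the saddle point and the minima on both sides as optimised at B3LYP-D3(BJ)/def2-SVP, comes to 4.8 kcal/mol at B3LYP-D3(BJ)/def2-SVP, 9.5 kcal/mol at B3LYP-D3(BJ)/def2-TZVP, 9.5 kcal/mol at M06-2X/6-311+G(d,p), 2.3 kcal/mol at PBE0-D3(BJ)/def2-SVP and 12.4 kcal/mol at ωB97M-V/def2-TZVP. Against the geometry's own level, going from B3LYP-D3(BJ)/def2-SVP to B3LYP-D3(BJ)/def2-TZVP//B3LYP-D3(BJ)/def2-SVP, in electronic energy in the gas phase, raises the barrier, counted from the separated molecules, by 4.7 kcal/mol. Likewise, going from B3LYP-D3(BJ)/def2-SVP to M06-2X/6-311+G(d,p)//B3LYP-D3(BJ)/def2-SVP, in electronic energy in the gas phase, raises the barrier, counted from the separated molecules, by 4.8 kcal/mol. For the remaining functional, going from B3LYP-D3(BJ)/def2-SVP to PBE0-D3(BJ)/def2-SVP//B3LYP-D3(BJ)/def2-SVP, in electronic energy in the gas phase, lowers the barrier, counted from the separated molecules, by 2.5 kcal/mol.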